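`CN(C)C(=O)c1ccc(-c2c[nH]c3ncc(-c4ccc5c(c4)C[N:3]([C@H:2]4[CH2:1][CH2:8][C@@:4]([OH:5])([CH3:6])[CH2:9][CH2:7]4)CC5)cc23)cc1`

The carbon ring C2-C1-C8-C4-C9-C7 is the part I watch. `CN(C)C(=O)c1ccc(-c2c[nH]c3ncc(-c4ccc5c(c4)C[N:3]([C@H:2]4[CH2:1][CH2:8][C@@:4]([OH:5])([CH3:6])[CH2:9][CH2:7]4)CC5)cc23)cc1` I find it at one end of the drawing. N3 sits on C2 and ties the ring to a fused bicyclic amine. C4 carries the hydroxyl O5 and the methyl C6. The aromatic rings and the dimethyl amide lie beyond N3, away from the motion. The motion is a cyclohexane ring leaving its chair. I pin down the start. The chair is the one in which N3 on C2 is equatorial, C6 on C4 is axial and O5 on C4 is equatorial. A chair with an axial group need not be the lower of the ring's two chairs. I keep that in mind. The neural network potential OrbMol v2 supplied the coordinates and energies. Before I open any result, I set down the forecast.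

The forecaster took the methyl C6 as the only real strain in the chair, pressing on the axial hydrogens on its side of the ring, with the nitrogen group at ease in its equatorial seat. The reasoning began from the unsubstituted ring, with its familiar climb and its familiar twist-boat, and adjusted from there. In the twist-boat the pair on C4 could take roughly isoclinal positions, which relieved part of the crowding on C6 and brought the end state down a little from the parent ring. The saddle point was judged to come down slightly too, as flattening around C4 splayed the methyl away, though the quaternary centre resisted torsional change and gave back part of that gain. N3 and O5 lay on opposite faces of the ring, so they could not both reach flagpole positions, and the forecaster allowed no hydrogen bond between the hydroxyl and the amine nitrogen. The amine group was expected to stay pseudo-equatorial, and the distant aromatic system to act as a spectator. The forecaster committed to a barrier a little under the parent value and a twist-boat somewhat under the parent's as well.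

Now I open the calculation. The potential approximates ωB97M-V with def2-TZVPD. The two minima are a chair and a twist-boat. The ring's puckering amplitude reads 0.59 Å in the transition state, against 0.57 Å in the chair and 0.77 Å in the twist-boat. Barriers count from the starting minimum, in gas-phase electronic energy. I read a barrier of 11.1 kcal/mol. One starting conformer lies behind the barrier. On the barrier the forecaster named 9.8 kcal/mol, which is 1.3 kcal/mol too low. I turn to the end of the path. The end lies 5.1 kcal/mol above the start. For the end minus the start the forecast came to 4.8 kcal/mol, 0.3 kcal/mol too low. I also write down a return barrier of 6.0 kcal/mol. One last note goes beside these figures. This is the first leg of a ring inversion; the way on to the other chair was not computed.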